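Start at the reactant end of the path, before any bond has started to change, with the step as drawn: `CO[C@@H:6]1[CH:5]=[C:3](c2ccccn2)[C:1]1=O>>CO/[CH:6]=[CH:5]/[C:3](c1ccccn1)=[C:1]=O`. The step drawn here, read from left to right, is an electrocyclic ring opening of a cyclobutenone to a vinylketene.

Take the left side atom by atom, the way a chemist checks any starting material. The carbocycle in this molecule is four-membered, and every member of it is carbon. C1 is the carbonyl carbon, with its oxygen drawn as a double bond pointing out of the ring. C1 has two ring neighbours, C3 and C6. C3 and C5 share the ring double bond. C3 carries the pyridine ring, joined through the pyridine carbon next to the nitrogen, and C5 carries one hydrogen. C6 is the one saturated ring carbon: it holds a methoxy group and a hydrogen, and it is a stereocentre as drawn.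

That gives a short list of what sits at the reacting atoms. The pyridyl group stands on C3, directly beside the carbonyl carbon C1. The methoxy group stands on C6, the other ring neighbour of C1. C5 bears nothing beyond its hydrogen.

Now the right side. The four-membered ring is gone, and the same atoms form an open chain. C1 is the central carbon of a ketene, double-bonded to its oxygen and to C3. C3 still holds the pyridyl group and is joined by a single bond to C5. C5 and C6 make up a carbon-carbon double bond, with the methoxy group on C6 drawn across that double bond from C3. C6 is no longer a stereocentre.

The bookkeeping is short. C1-C6 breaks, and that is the one bond lost outright. No bond forms between atoms that were apart. C1-C3 rises to a double bond. C5-C6 rises to a double bond. C3-C5 drops to a single bond. The methoxy group and the pyridine ring come through as drawn.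

How far has C1-C6 got by the top of the path?

Energies are electronic, at B3LYP-D3(BJ)/def2-SVP in the gas phase, counted from the minimum at the reactant end of the path; how far a bond has come means the share made of its change in Wiberg bond order between the path's two ends. The barrier comes to 20.7 kcal/mol, the reaction energy to -5.5 kcal/mol. The saddle point has C1-C6 at 2.07 Å (bond order 0.42). At the saddle point the breaking bond has come 55% of its way; its class, 632 steps computed alike, has a median of 59%, with eight of ten from 56% to 63%: this step lies at the lower edge of that span, within a point of its end. Up to a reaction energy of -1.5 kcal/mol, their median, these steps make up the half with the lower reaction energies, with saddle points at a median of 58%; the other half at 60%: in this class the bonds have come less far at the saddle points of the steps with the lower reaction energies; this step is of the half with the lower reaction energies. Three classes computed alike, in the order of their median reaction energies, each with that median and with the median of how far the bonds have come at its saddle points: 123 steps of the kind a 1,3-dipolar cycloaddition of an azomethine ylide to an alkyne: -67.2 kcal/mol, 21%; 342 steps of the kind a [2+2] cycloaddition of a ketene with a carbonyl compound to a beta-lactone: -30.7 kcal/mol, 34%; this step's own class, 632 steps: -1.5 kcal/mol, 59%. Within 4 points of the median of this step's class: there lie eight of ten or more of its steps, and so much a next step of the class has to allow for; less far the lower that next step's reaction energy.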